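The bonds to be made and the double bonds to be given up are named by the atom labels in this reaction: `CC(C)/[CH:7]=[S+:1]/[O-:3].C[C:5](C)=[CH:8]C(F)F>>CC(C)[C@@H:7]1[S:1][O:3][C@H:8](C(F)F)[C:5]1(C)C`.

As drawn, from left to right, this step is a 1,3-dipolar cycloaddition of a sulfine (a thiocarbonyl oxide) to an alkene. This sulfine has two forms, and this step starts from the one with the larger group on carbon across from the oxygen; its barrier and reaction energy count from that form alone.

The sulfine `CC(C)/[CH:7]=[S+:1]/[O-:3]` is a chain of three atoms, C7, S1 and O3, with a formal plus charge on S1 and a formal minus charge on O3. C7 carries one hydrogen and an isopropyl group. In the alkene `C[C:5](C)=[CH:8]C(F)F`, the double bond joins C5 and C8; C5 bears two methyl groups, and C8 bears one hydrogen and the difluoromethyl group. Two bonds form: C7-C5 joins the sulfine carbon to the alkene carbon with the two methyl groups, and O3-C8 joins the oxygen to the alkene carbon with the difluoromethyl group. C7-S1 drops to a single bond, and C5-C8 drops to a single bond. The product `CC(C)[C@@H:7]1[S:1][O:3][C@H:8](C(F)F)[C:5]1(C)C` is an uncharged five-membered ring running C7, S1, O3, C8, C5. The transition state has its reacting atoms in a ring of five atoms, and its shape is endo, with the difluoromethyl group as the reference.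

The level is B3LYP-D3(BJ)/def2-SVP throughout, and the kind of energy is electronic; no structure was relaxed in a solvent model: each such model acts on the gas-phase geometries as they are; barriers are heights above the separated molecules. The barrier of this step is 8.9 kcal/mol in the gas phase, 10.6 kcal/mol in a conductor-like polarizable continuum model of toluene, and the shift is +1.7 kcal/mol. Among the steps counted for the class, 492 in all, this change of medium moves the barrier by +1.3 kcal/mol in the median; +0.7 kcal/mol to +1.9 kcal/mol covers eight of ten steps; this step, itself counted, lies within that span. If a further step of this class is in question, to get the barrier in the conductor-like model of toluene, add 1.3 kcal/mol to the one in the gas phase, the margin being 0.6 kcal/mol, the span's greatest distance from the median; the margin speaks of the shift alone and leaves open whether the continuum model is right. With this step's own numbers the rule reads 8.9 kcal/mol plus 1.3 kcal/mol, or 10.2 kcal/mol; the calculation in the conductor-like model of toluene gives 10.6 kcal/mol, and that leaves 0.4 kcal/mol, inside the margin; with nothing added the gap would be 1.7 kcal/mol. Oxidised sulfur needs a larger basis than def2-SVP. On the same geometries the more reliable ωB97M-V/def2-TZVP gives this step a gas-phase barrier of 21.7 kcal/mol.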